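`F[C+]([CH:8]=[CH2:6])[CH:3]=[CH2:2]>>FC1=[CH:3][CH2:2][CH2:6][CH+:8]1`

`c1cc([C+]([CH:8]=[CH2:6])[CH:3]=[CH2:2])co1>>c1cc(C2=[CH:3][CH2:2][CH2:6][CH+:8]2)co1`

As drawn, from left to right, either reaction is a 4 pi electrocyclic ring closure of a pentadienyl cation.

One change separates the two structures: the fluoro member has a fluorine atom on the central carbon of the five-carbon chain, and the 3-furyl member has a 3-furyl group on that same carbon. Everything else as drawn is identical. Each reactant is an open-chain cation. The central carbon holds the formal positive charge and carries two vinyl arms, one running through C3 to the methylene end C2, the other through C8 to the methylene end C6. That central carbon has no label, so in these notes it is just the substituted carbon. The bond work is the same in both members. C6-C2 forms between the two methylene ends. C6-C8 drops to a single bond, and C3-C2 drops to a single bond. The changed group sits on neither end of the new bond: its carbon has C3 and C8 as neighbours, with C2 and C6 one atom further off. The furan ring of the 3-furyl member stays as drawn. Each product is a cyclopentenyl cation, a five-membered carbon ring with one double bond and a formal positive charge. In it, the double bond joins the substituted carbon to C3, the charge stands on its other ring neighbour C8, and C2 and C6 are ring methylenes.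

Both levels use one set of geometries, optimised at B3LYP-D3(BJ)/def2-SVP; a gap is called only where it is larger than 1.0 kcal/mol; a barrier means, for both members, the height above the reactant at its lowest located minimum; the numbers compared are electronic energies in the gas phase.

For the fluoro member the barrier at B3LYP-D3(BJ)/def2-SVP is 18.7 kcal/mol, for the 3-furyl member it is 16.1 kcal/mol: the 3-furyl member has the lower barrier, by 2.6 kcal/mol.

At B3LYP-D3(BJ)/def2-TZVP the calculation gives 17.7 kcal/mol for the fluoro member and 16.4 kcal/mol for the 3-furyl member; the 3-furyl member's is the lower by 1.3 kcal/mol.

Going from B3LYP-D3(BJ)/def2-SVP to B3LYP-D3(BJ)/def2-TZVP, the barrier of the fluoro member moves by -1.0 kcal/mol, that of the 3-furyl member by +0.3 kcal/mol; the gap between the two, counted as the 3-furyl member's barrier less the fluoro member's, changes from -2.6 kcal/mol to -1.3 kcal/mol, by 1.3 kcal/mol.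

Across 44 counted pairs of 31 reactions in this class, a gap moves by 0.5 kcal/mol in the median where a barrier moves by 0.3 kcal/mol (sizes alone), and by 0.8 kcal/mol or less in eight pairs of ten; among the 39 pairs with a called gap at B3LYP-D3(BJ)/def2-SVP the order is the same at B3LYP-D3(BJ)/def2-TZVP for 37, the other way round for none and too close to call for 2; the count takes in this pair too.

For a further pair of this class, the gap at B3LYP-D3(BJ)/def2-TZVP is estimated as the gap at B3LYP-D3(BJ)/def2-SVP, plus or minus 0.8 kcal/mol in eight cases of ten; the barriers themselves move no further in this class: 0.3 kcal/mol in the median against 0.5 kcal/mol; how true either level is lies outside these numbers.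

With 1.3 kcal/mol, the move of this pair's gap lies beyond the allowance of 0.8 kcal/mol; the order of the two holds, with the 3-furyl member the lower at B3LYP-D3(BJ)/def2-SVP as at B3LYP-D3(BJ)/def2-TZVP.

How often such an estimate holds was counted on some computed cases of the class; for further cases it may hold less often.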